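How far have the two new ring bonds come at the saddle point of this step, and how high does that point lie?

The step as drawn is `[CH2:2]=[S+:5][O-:7].OC[C:9]#[CH:6]>>OC[C:9]1=[CH:6][O:7][S:5][CH2:2]1`.

As drawn, from left to right, this step is a 1,3-dipolar cycloaddition of a sulfine (a thiocarbonyl oxide) to an alkyne.

Partner A is `[CH2:2]=[S+:5][O-:7]`, which bears C2, S5 and O7, and partner B is `[CH:6]#[C:9]CO`, which bears C6 and C9.

Reading the labels, C2 is the methylene end of partner A, bonded to S5, which carries O7. In partner B, C9 bears the hydroxymethyl group, and C6 is the alkyne carbon that carries a hydrogen. Two bonds form, C2-C9 and O7-C6, and a five-membered ring closes through C2, S5, O7, C6 and C9. C2-S5 drops to a single bond, and C9-C6 drops to a double bond.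

How long are the new bonds at the saddle point? The optimised structure has a single imaginary frequency of 455i cm-1 and 2.19 Å for C2-C9 and 2.18 Å for O7-C6 at the transition state. The finished ring has C2-C9 at 1.51 Å at the product end of the path and O7-C6 at 1.35 Å.

How far has each bond come? By bond order is meant the Wiberg bond order in the IAO basis, by charge the IAO charge, at B3LYP-D3(BJ)/def2-SVP. C2-C9 stands at 35% of its change in bond order at the transition state, and O7-C6 stands at 26% of its change in bond order. The two forming bonds have made 30% of their change in bond order on average, and the transition state is early. The same structure shows a C2-S5 bond order of 1.38 at the transition state and a C9-C6 bond order of 2.48. The path runs in one stage.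

Which partner gives electrons to the other? In the frontier orbitals, the gap from the HOMO of partner B to the LUMO of partner A at B3LYP-D3(BJ)/def2-SVP, 5.2 eV, is smaller than the gap from the HOMO of partner A to the LUMO of partner B at B3LYP-D3(BJ)/def2-SVP, 7.7 eV. Partner B has given up 0.04 e of charge at the transition state, and partner A has taken up 0.04 e of charge at the transition state.

How high, then, is the saddle point? The level is M06-2X/def2-TZVP//B3LYP-D3(BJ)/def2-SVP in the gas phase, the energies are given in electronic energy and a barrier is counted from the separated molecules, unless something else is named. The calculation gives a 21.7 kcal/mol barrier at M06-2X/def2-TZVP//B3LYP-D3(BJ)/def2-SVP in the gas phase, in electronic energy, above the separated molecules.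

What does it cost to bend each partner into shape? The electronic distortion energy of partner A at B3LYP-D3(BJ)/def2-SVP in the gas phase, 12.2 kcal/mol, is larger than that of partner B, 8.5 kcal/mol. The 12.2 kcal/mol of electronic energy to distort partner A, the 8.5 kcal/mol of electronic energy to distort partner B and the electronic interaction energy of -9.0 kcal/mol between them add up to the barrier of 11.7 kcal/mol in electronic energy above the separated molecules at B3LYP-D3(BJ)/def2-SVP in the gas phase.

Where does the step end? It closes with a -54.3 kcal/mol reaction energy at M06-2X/def2-TZVP//B3LYP-D3(BJ)/def2-SVP in the gas phase, in electronic energy, between the separate, relaxed molecules of the two sides.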